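Let us start with what the forecaster has in front of it: the structures, the bonds that change, the level, the medium and the question asked. It has no number of the calculation, so for now we stay with the drawing, as it must.

The step on the board is `C/[N:7]=[N+:5](\C)[N-:2]C(=O)CC#N.Cl[C:6]#[CH:9]>>C[N:7]1[N:5](C)[N:2](C(=O)CC#N)[C:6](Cl)=[CH:9]1`.

The step drawn here, read from left to right, is a 1,3-dipolar cycloaddition of an azimine to an alkyne.

Partner A is `C/[N:7]=[N+:5](\C)[N-:2]C(=O)CC#N`, which bears N2, N5 and N7, and partner B is `[CH:9]#[C:6]Cl`, which bears C6 and C9.

Let us read the drawing slowly. N7 and N2 are the two ends of the nitrogen chain, and N5 stands between them with a methyl group of its own and a positive formal charge. N7 carries a methyl group, while N2 carries the negative formal charge and an acyl group with a cyanomethyl arm. On the alkyne, C6 bears the chlorine and C9 bears the hydrogen. Two bonds form, N7-C9 and N2-C6, and they close a five-membered ring of N7, N5, N2, C6 and C9. N7-N5 drops to a single bond, and the triple bond between C6 and C9 ends as a double bond in the ring.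

Now we follow the forecaster from the drawing. The forecaster reasoned that the acyl group on N2 pulls electron density away from that terminus. It reasoned that N7 is the more nucleophilic end because it carries only a methyl group. On the alkyne the forecaster judged C9 to be the more electrophilic carbon because of the chlorine on C6. The pairing of N7 with C9 should then be the favourable match. The forecaster expected N7-C9 to be the shorter of the two forming bonds at the transition state and N2-C6 the longer. The forecaster pictured both forming bonds as still long at that point. It concluded that the transition state should sit before the midpoint of the path. The forecaster argued that a reactive dipole meeting an electron-poor alkyne should keep the barrier below that of an unactivated alkyne. The acyl group should damp the dipole and the alkyne should have to bend its substituents out of line, so the barrier was expected to stay above the very lowest values for strongly matched pairs.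

Now we turn to the calculation. The path has a single stage, and its saddle point has a single imaginary frequency of 375i cm-1.

The optimised structure has N7-C9 measuring 2.10 Å at the transition state.

The forecast of 2.15 Å for N7-C9 is 0.05 Å longer than the calculated value and counts as a hit.

The other new bond appears as N2-C6 measuring 2.26 Å.

The forecast of 2.35 Å for N2-C6 is 0.09 Å longer than the calculated value and counts as a hit.

For scale, the ring in the product has N7-C9 measuring 1.40 Å at the product end of the path and N2-C6 measuring 1.44 Å.

Bond orders come next, and charges are IAO charges and bond orders are Wiberg bond orders in the IAO basis, at B3LYP-D3(BJ)/def2-SVP. How far have the two new bonds come? The saddle point has an N7-C9 bond order of 0.35 at the transition state and an N2-C6 bond order of 0.25. Among the bonds already present stand an N7-N5 bond order of 1.34, a C9-C6 bond order of 2.44 and an N5-N2 bond order of 1.25. Counted as progress, N7-C9 has made 31% of its change in bond order, and N2-C6 has made 25% of its change in bond order. The two forming bonds have made 28% of their change in bond order on average, and the structure has a synchronicity of 0.89 at the transition state.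

The blind forecast that the transition state would be early holds: the saddle point is early.

What of the two partners as electronic systems? The gap from the HOMO of partner A to the LUMO of partner B at B3LYP-D3(BJ)/def2-SVP, 7.8 eV, is larger than the gap from the HOMO of partner B to the LUMO of partner A at B3LYP-D3(BJ)/def2-SVP, 5.3 eV. Across the forming ring we find a net charge of 0.01 e on partner A at the transition state and a net charge of -0.01 e on partner B at the transition state.

That leaves the energies. Barriers are counted from the complex of the two partners; unless something else is named they are given in electronic energy, in the gas phase, at ωB97X-D/def2-TZVP//B3LYP-D3(BJ)/def2-SVP.

The cost of bending each partner into its saddle-point shape comes first: the electronic distortion energy of partner A at B3LYP-D3(BJ)/def2-SVP in the gas phase, 8.8 kcal/mol, is smaller than that of partner B, 11.6 kcal/mol. Against that cost stands an electronic interaction energy of -12.2 kcal/mol between the two distorted partners at the transition state at B3LYP-D3(BJ)/def2-SVP in the gas phase.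

The step as a whole has a -53.3 kcal/mol reaction energy in electronic energy between the minima at the two ends of the path at ωB97X-D/def2-TZVP//B3LYP-D3(BJ)/def2-SVP in the gas phase.

For the climb, the calculation offers an 8.1 kcal/mol barrier in electronic energy above the separated molecules at B3LYP-D3(BJ)/def2-SVP in the gas phase.

The height we have been asking about is an 18.6 kcal/mol barrier in electronic energy above the complex of the two partners at ωB97X-D/def2-TZVP//B3LYP-D3(BJ)/def2-SVP in the gas phase.

The blind forecast of 13.0 kcal/mol for the barrier in electronic energy above the complex of the two partners at ωB97X-D/def2-TZVP//B3LYP-D3(BJ)/def2-SVP in the gas phase lies 5.6 kcal/mol under the calculated value.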